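Start with what sits on the ring of `[CH2:3]=[CH:10][CH2:1][O:7][c:9]1[cH:6][cH:13][c:11](C(=O)OCC)[cH:12][cH:5]1`. C11 carries the ethyl ester group. Directly across the ring, C9 carries the ether oxygen O7. From O7 runs the allyl chain: the methylene carbon C1, then C10, then the alkene end C3. C9 has two ring neighbours, C6 and C5, and each of them bears a hydrogen.

Now look at the product, `[CH2:1]=[CH:10][CH2:3][C@@H:6]1[CH:13]=[C:11](C(=O)OCC)[CH:12]=[CH:5][C:9]1=[O:7]`. The ring still has six atoms, but C9 now carries a ketone oxygen, and C6 holds its hydrogen and the three-carbon chain, attached through C3. The new bond is C6-C3. O7-C1 breaks. C9-O7 rises to a double bond, C1-C10 rises to a double bond, and C10-C3 drops to a single bond. In the ring, C6-C9 and C6-C13 drop to single bonds, while C13-C11 and C12-C5 rise to double bonds.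

As drawn, from left to right, this step is a Claisen-type [3,3]-sigmatropic rearrangement of an allyl vinyl or allyl aryl ether, sulfide or amine.

The saddle point of this step and the minima on both sides were optimised at B3LYP-D3(BJ)/def2-SVP in the gas phase. At that saddle point six of the labelled atoms, C6, C9, O7, C1, C10 and C3, form a ring with a chair shape, and a bond that changes lies outside it. Every other level here is a single point on those optimised structures. A chemist planning around this step has three questions. How high is the barrier at each level? How large is the reaction energy at each level? What is the shift at each level against the level of the geometry?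

For the numbers, the level is B3LYP-D3(BJ)/def2-SVP in the gas phase and the energies are given in electronic energy, unless something else is named; a barrier is counted from the reactant at its lowest located minimum. The reference figure for this step is a barrier in electronic energy above the reactant at its lowest located minimum at B3LYP-D3(BJ)/def2-SVP in the gas phase that comes to 35.2 kcal/mol. With the dispersion term left out, the calculation has a barrier in electronic energy above the reactant at its lowest located minimum at B3LYP/def2-SVP//B3LYP-D3(BJ)/def2-SVP in the gas phase that comes to 38.5 kcal/mol. The next single point keeps the same basis set under a different functional and yields a barrier in electronic energy above the reactant at its lowest located minimum at PBE0-D3(BJ)/def2-SVP//B3LYP-D3(BJ)/def2-SVP in the gas phase that comes to 38.6 kcal/mol. The last single point uses another functional and another basis set and brings a barrier in electronic energy above the reactant at its lowest located minimum at M06-2X/6-31G(d)//B3LYP-D3(BJ)/def2-SVP in the gas phase that comes to 42.7 kcal/mol.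

Now the two ends of the step, `C=CCOc1ccc(C(=O)OCC)cc1` and `C=CC[C@@H]1C=C(C(=O)OCC)C=CC1=O`. The level of the geometry has a reaction energy of 12.1 kcal/mol in electronic energy between the separate, relaxed molecules of the two sides at B3LYP-D3(BJ)/def2-SVP in the gas phase. With the dispersion term left out, there is a reaction energy of 13.1 kcal/mol in electronic energy between the separate, relaxed molecules of the two sides at B3LYP/def2-SVP//B3LYP-D3(BJ)/def2-SVP in the gas phase. The next single point yields a reaction energy of 11.9 kcal/mol in electronic energy between the separate, relaxed molecules of the two sides at PBE0-D3(BJ)/def2-SVP//B3LYP-D3(BJ)/def2-SVP in the gas phase. The last one brings a reaction energy of 13.9 kcal/mol in electronic energy between the separate, relaxed molecules of the two sides at M06-2X/6-31G(d)//B3LYP-D3(BJ)/def2-SVP in the gas phase.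

What, then, is each shift in the barrier? Take the dispersion term on its own: at B3LYP-D3(BJ)/def2-SVP, in electronic energy, the D3(BJ) dispersion term lowers the barrier, counted from the reactant at its lowest located minimum, by 3.3 kcal/mol. Next in the same order, set against B3LYP-D3(BJ)/def2-SVP, PBE0-D3(BJ)/def2-SVP//B3LYP-D3(BJ)/def2-SVP raises the barrier, counted from the reactant at its lowest located minimum, by 3.3 kcal/mol, both in electronic energy in the gas phase. And for the last single point, set against B3LYP-D3(BJ)/def2-SVP, M06-2X/6-31G(d)//B3LYP-D3(BJ)/def2-SVP raises the barrier, counted from the reactant at its lowest located minimum, by 7.4 kcal/mol, both in electronic energy in the gas phase.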